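How high is the barrier when this ylide adds to this alkene, and how far does it depend on the kind of calculation?

Let us begin with the groups that sit at the reacting atoms, and for that we need the drawing: `[CH:7]#[N+:9][CH2-:6].CCS[CH:5]=[CH2:1]>>CCS[C@@H:5]1[CH2:6][N:9]=[CH:7][CH2:1]1`. The step drawn here, read from left to right, is a 1,3-dipolar cycloaddition of a nitrile ylide to an alkene.

Take the nitrile ylide, `[CH:7]#[N+:9][CH2-:6]`. It is a chain of three heavy atoms, C7, N9 and C6, and only hydrogen sits on its two ends. C7 bears one hydrogen and is joined to N9 by a triple bond. N9 carries the formal positive charge and has no group of its own. C6 is a methylene end with the formal negative charge, singly bonded to N9.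

The alkene, `CCS[CH:5]=[CH2:1]`, has two different ends. C1 is a bare methylene end with two hydrogens. C5 bears one hydrogen and a sulfur atom, and the sulfur carries an ethyl group, one atom away from C5.

Now match the ends. C7 meets C1, and C7-C1 forms. C6 meets C5, and C6-C5 forms. The sulfur-bearing carbon of the alkene is thus joined to the methylene end of the ylide, and C1-C5 drops to a single bond.

The product, `CCS[C@@H:5]1[CH2:6][N:9]=[CH:7][CH2:1]1`, has a new five-membered ring of C1, C5, C6, N9 and C7, with a double bond between N9 and C7, and it carries no formal charges. C5 now bears the ethylthio group and its hydrogen between C1 and C6, and it is a stereocentre, drawn with one configuration.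

Electronic energies in the gas phase, barriers from the separated molecules; both levels on geometries from B3LYP-D3(BJ)/def2-SVP. The barrier of this step: 3.8 kcal/mol at B3LYP-D3(BJ)/def2-SVP; 6.0 kcal/mol at ωB97M-V/def2-TZVP; the move, +2.2 kcal/mol. Among the 104 steps of its class computed alike the median move is +2.7 kcal/mol; between +2.2 kcal/mol and +3.2 kcal/mol lie eight of ten: this step lies at the lower edge of that span. For a next step of this class computed alike: add the class's median to the barrier at B3LYP-D3(BJ)/def2-SVP and allow for 0.5 kcal/mol: in eight of ten or more of these steps the sum lay that near the barrier at ωB97M-V/def2-TZVP. For this step the sum is 6.5 kcal/mol and the barrier at ωB97M-V/def2-TZVP 6.0 kcal/mol: 0.5 kcal/mol apart, within the allowance; without the median added the miss is 2.2 kcal/mol; this step is itself among the 104 steps counted.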